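`[CH:2]#[N+:4][CH2-:9].O=[N+]([O-])/[CH:7]=[CH:5]/C1CC1`

A nitro group sits on C7 and a cyclopropyl ring on C5 of `O=[N+]([O-])/[CH:7]=[CH:5]/C1CC1`, where C7 and C5 are the two carbons of a double bond, each with one hydrogen, and the two groups stand trans across it. The other molecule, `[CH:2]#[N+:4][CH2-:9]`, carries no substituent other than hydrogen: it is a chain of three heavy atoms, in which C2 bears one hydrogen and a triple bond to N4, N4 bears a formal positive charge, and C9 at the other end is a methylene carbon with a formal negative charge. The two ends of this chain, C2 and C9, are the atoms that meet the double bond. Two bonds form: C2-C7 forms between the hydrogen-bearing end of the chain and the carbon with the nitro group, and C9-C5 forms between the methylene end and the carbon with the cyclopropyl ring. C7-C5 drops to a single bond. The product, `O=[N+]([O-])[C@@H:7]1[CH:2]=[N:4][CH2:9][C@H:5]1C1CC1`, contains a new five-membered ring. In that ring C2 is doubly bonded to N4, C9 is a methylene carbon between N4 and C5, and the formal charges are gone.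

The numbers of 34 reactions of our own computing, each, as drawn, a 1,3-dipolar cycloaddition of a nitrile ylide to an alkene, stand together on a card (a summary in numbers, counted over reactions of one class) of this reaction's class; they all pair a nitrile ylide with an (E)-1,2-disubstituted alkene. Measured from the separated molecules, every barrier here is an electronic energy at ωB97M-V/def2-TZVP//B3LYP-D3(BJ)/def2-SVP in the gas phase. 2.7 kcal/mol is the card's median barrier, and -3.3 kcal/mol to 9.0 kcal/mol holds eight of ten of its barriers; where a barrier bears a minus sign the saddle point lies below the separated molecules. For a member left out, the estimate by the others' median lies 3.9 kcal/mol from its calculated barrier on the mean; it comes within two kcal/mol for 32% of the members. The card's estimate for this reaction, made without it, comes to 2.5 kcal/mol. Calculated, this reaction's barrier is 3.4 kcal/mol. The range of eight in ten of the card's barriers has this one inside it. Estimate and calculation lie 0.9 kcal/mol apart, the estimate too low; on the mean the card errs by 3.9 kcal/mol, so this miss is the smaller. At the saddle point, for C2-C7 the card's middle eight tenths run from 2.21 Å to 2.51 Å, the card's estimate is 2.37 Å, the calculated length 2.46 Å; for C9-C5 the card's middle eight tenths run from 2.35 Å to 2.74 Å, the card's estimate is 2.49 Å, the calculated length 2.36 Å. Which of the two forming bonds is the longer, the estimate has wrong: it says C9-C5, the calculation C2-C7.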